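You asked which bonds form and which break as this ruthenium complex makes its new ring, and the drawing gives that at once. `[Ru:3]<-1(=[CH:2]C)(<-[CH:4](Cc2ccc(-c3c4c([nH]c(=O)c(c4O)C#N)sc3)cc2)=[CH2:1]1)([Cl:5])([Cl:6])<-[C]1N(CCN1c1c(C)cc(C)cc1C)c1c(C)cc(C)cc1C>>[Ru:3]1([Cl:6])(<-[C]2N(c3c(C)cc(C)cc3C)CCN2c2c(C)cc(cc2C)C)([Cl:5])[C@@H:2]([CH2:1][C@H:4]1Cc1ccc(-c2csc3[nH]c(=O)c(C#N)c(c23)O)cc1)C`. In the drawing C2-C1 forms; the side-on hold of the alkene gives way to a bond from C4 to Ru3. What happens here is the closure of a four-membered ring from a ruthenium carbene and a bound alkene.

Now read what sits on the metal. At the start Ru3 holds a dimesityl imidazolidinylidene carbene and two chloride ligands. Ru3 is also double-bonded to C2, a carbene carbon carrying one hydrogen and a methyl group, and it holds the alkene C1-C4 side-on. C1 is the bare methylene end of that alkene. C4 carries a benzyl group whose ring ends in a fused thiophene and pyridone unit with hydroxy and cyano groups. That unit stays out of the action, and the atoms that move are Ru3, C2, C1 and C4, the members of the new ring.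

The drawing leaves some questions open. How far apart are C2 and C1 at the top of the barrier? What becomes of the old alkene bond? Where does C1 end up relative to the metal? What happens to the angles at Ru3? And how much energy does the step cost?

Behind structures and energies stands OrbMol v2 (a neural network potential); OrbMol v2 was fitted to ωB97M-V/def2-TZVPD, and a small network trained at that level on similar steps corrected energies and geometries alike.

Begin with the new bond. C2-C1 passes from 2.10 Å at the top of the barrier to 1.59 Å in the final form. C4-C1 passes from 1.36 Å in the starting form to 1.41 Å at the top of the barrier and to 1.58 Å in the final form. Now turn to the bonds on the metal. At the top of the barrier Ru3-C2 is 1.85 Å; it is 1.82 Å in the starting form and 1.95 Å in the final form. At the top of the barrier Ru3-C4 is 2.12 Å, in the final form 1.94 Å. The drawing leaves it out, but at the end C1 is in contact with Ru3. At the top of the barrier Ru3-C1 is 2.27 Å, in the final form 2.20 Å. The angles come next. At the top of the barrier the angle C2-Ru3-C4 comes to 97°; it is 108° in the starting form and 89° in the final form. In the starting form the angle Cl6-Ru3-Cl5 is 174°, at the top of the barrier 177°, in the final form 180°.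

Before the energies, note how they were obtained. All three points were treated as singlets. Zero-point energy is left out of the electronic energies. The scale is gas-phase electronic energy, from the starting minimum. Going forward, the step climbs a barrier that comes to 2.5 kcal/mol. The barrier is that of a single starting conformer. Counted from the start, the final form is 3.4 kcal/mol lower. From there, the final form faces an activation barrier of 5.9 kcal/mol for the way back. In one direction, forward or back, the barrier is near the error of the method.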